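How high is the pass this molecule has to cross? I start from the drawing and nothing else: `C[CH2:8][C@@:4](N)(O)/[CH:6]=[NH+:2]\[NH-:3]>>C[CH2:8][NH:3][NH:2]/[CH:6]=[C:4](\N)O`.

I read the left side atom by atom. C4 carries an amino group, a hydroxy group, C6 and the ethyl group, which is attached through its methylene carbon C8. C6 is double-bonded to N2. N2 bears a formal plus charge and is joined to N3, which bears a formal minus charge. Now the right side. The ethyl group is bonded to N3, and C4 has kept its amino and hydroxy groups. Both formal charges are gone.

I list the changes. C8-N3 forms. C8-C4 breaks. C4-C6 rises to a double bond. N2-C6 drops to a single bond. One bond forms and one breaks, and the chain between them gets rewritten. C4 and N3 are linked through C6 and N2. At the transition state the reacting atoms form a ring of five atoms.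

That leaves me with questions. How long are the two bonds at the methylene carbon at the saddle point? How far has each one come? Which atoms give up electrons as C8 moves? I take them in turn.

I go to the geometry. The optimised structure has lengths of 2.34 Å for C8-N3 and 2.37 Å for C8-C4 at the transition state. For scale, I set beside these a C8-C4 distance of 1.55 Å at the reactant end of the path and a C8-N3 distance of 1.46 Å at the product end of the path.

Next comes progress. The bond orders are of Wiberg's kind, in the IAO basis and the charges are IAO charges, at B3LYP-D3(BJ)/def2-SVP. C8-N3 has made 41% of its change in bond order at the transition state, and C8-C4 has made 63% of its change in bond order. On average the two forming and breaking bonds stand at 52% of their change in bond order. Around the rest of the ring, the saddle point has an N2-N3 bond order of 1.29, a C4-C6 bond order of 1.36 and an N2-C6 bond order of 1.25.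

Where does this structure stand between the two ends? The saddle point is central, and the path has a single stage.

Now the electrons. I follow three atoms along the path. N3 carries a charge of -0.52 e on N3 at the reactant end of the path and then a charge of -0.42 e on N3 at the transition state. C8 carries a charge of -0.25 e on C8 at the reactant end of the path and then a charge of -0.32 e on C8 at the transition state. C4 carries a charge of 0.32 e on C4 at the reactant end of the path and then a charge of 0.26 e on C4 at the transition state.

I can return to my opening question now. What follows is electronic energy at M06-2X/def2-TZVP on geometries from B3LYP-D3(BJ)/def2-SVP in the gas phase wherever nothing else is named, with each barrier counted from the minimum at the reactant end of the path. The pass comes out as a 57.9 kcal/mol barrier in electronic energy above the minimum at the reactant end of the path at M06-2X/def2-TZVP//B3LYP-D3(BJ)/def2-SVP in the gas phase.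

One thing remains: where does the step end? It ends at a reaction energy of -13.4 kcal/mol in electronic energy between the minima at the two ends of the path at M06-2X/def2-TZVP//B3LYP-D3(BJ)/def2-SVP in the gas phase.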